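Read from `CC(C)(C)O[C:4]1=[C:6](C)[CH2:3][N:2]=[N:9][CH2:1]1>>CC(C)(C)O[C:4]([C:6](C)=[CH2:3])=[CH2:1].[N:9]#[N:2]`, the bonds that have to be broken are C1-N9 and C3-N2. As drawn, from left to right, this step is a retro-Diels-Alder loss of dinitrogen from a 3,6-dihydropyridazine to a diene. No bond has to be made between atoms that start apart: every other change is a change of order between atoms already joined. The reactant `C[C:6]1=[C:4](OC(C)(C)C)[CH2:1][N:9]=[N:2][CH2:3]1` is a six-membered ring of four carbon atoms and two nitrogen atoms, running C1, N9, N2, C3, C6, C4 and closing through the bond from C4 to C1. As drawn it holds two double bonds, N2-N9 and, across the ring from it, C4-C6. C1 and C3 are methylene carbons, each bearing two hydrogen atoms, and each links one nitrogen atom to one carbon of the carbon-carbon double bond. C4 carries the tert-butoxy group through its oxygen atom, and C6 carries a methyl group. The ring is therefore unsymmetrical as drawn: C1 stands next to the oxygen-bearing C4 and C3 next to the methyl-bearing C6, so C1-N9 and C3-N2 are two different bonds. Neither the tert-butoxy group nor the methyl group takes part in the bonds that change, and every carbon-hydrogen bond stays as drawn. When C1-N9 breaks and C3-N2 breaks, the ring opens and the two nitrogen atoms leave as `[N:9]#[N:2]`, in which N2-N9 rises to a triple bond. In the diene `[CH2:3]=[C:6](C)[C:4](=[CH2:1])OC(C)(C)C`, C1-C4 rises to a double bond, C6-C3 rises to a double bond and C4-C6 drops to a single bond, so that C1 and C3 now stand as methylene ends of an open chain, C4 bears the tert-butoxy group and C6 the methyl group. Counted from the reactant at its lowest located minimum: electronic energies, gas phase, geometries from B3LYP-D3(BJ)/def2-SVP throughout. This step's barrier reads 11.1 kcal/mol at B3LYP/def2-SVP and 11.1 kcal/mol at B3LYP-D3(BJ)/def2-SVP, a move by 0.0 kcal/mol. In its class, 326 steps computed alike, the same change comes to -0.2 kcal/mol in the median and to between -0.8 kcal/mol and +0.4 kcal/mol in eight of ten: this step lies inside that span. Between B3LYP/def2-SVP and B3LYP-D3(BJ)/def2-SVP the class's median move is small, -0.2 kcal/mol: on a next step of this class computed alike it is the allowance that counts: 0.6 kcal/mol around the barrier at B3LYP/def2-SVP with the median added, as in eight of ten or more of these steps. For this step the sum is 10.9 kcal/mol and the barrier at B3LYP-D3(BJ)/def2-SVP 11.1 kcal/mol: 0.2 kcal/mol apart, within the allowance.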